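`COC(OC)[C:6]1([C:2](=O)[N:3]=[N+:1]=[N-:8])CC1>>COC(OC)[C:6]1([N:3]=[C:2]=O)CC1.[N:1]#[N:8]`

`COC[C:6]1([C:2](=O)[N:3]=[N+:1]=[N-:8])CC1>>COC[C:6]1([N:3]=[C:2]=O)CC1.[N:1]#[N:8]`

Each of the two reactions drawn here, read from left to right, is a Curtius rearrangement.

The single change between the two structures is the group on C6: a dimethoxymethyl group in the dimethoxymethyl member, a methoxymethyl group in the methoxymethyl member. Its carbon, bonded directly to C6, bears two methoxy groups in the dimethoxymethyl member and one in the methoxymethyl member. Everything else in the two reactants is identical. Each is an acyl azide built on a three-membered carbon ring: C6 is a ring atom, and it carries the varied group and the carbonyl carbon C2. C2 is bonded to N3, and the azide chain runs N3, N1, N8, with the positive charge drawn on N1 and the negative charge on N8.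

Note for later: in both reactions one bond forms and two break. C6-N3 forms, C6-C2 breaks and N3-N1 breaks. C2-N3 rises to a double bond, and N1-N8 rises to a triple bond. The varied group sits right on C6, an atom that gains a bond to N3 and loses one to C2, and none of the group's own bonds changes as drawn. The products are an isocyanate, with the varied group and N3 both on the intact ring at C6, and dinitrogen, made of N1 and N8.

At 1.0 kcal/mol or less a gap counts as too close to call; either member's barrier starts from the reactant at its lowest located minimum; both kinds of energy are computed on one set of geometries, optimised at B3LYP-D3(BJ)/def2-SVP, with the harmonic frequencies from there; the level and the medium stay the same throughout: B3LYP-D3(BJ)/def2-SVP, in the gas phase; 298.15 K and 1 atm, ideal gas, are the conditions of the free energies.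

In electronic energy one finds a barrier of 38.0 kcal/mol for the dimethoxymethyl member and of 41.2 kcal/mol for the methoxymethyl member: the dimethoxymethyl member has the lower barrier, by 3.2 kcal/mol.

In free energy the barrier is 34.5 kcal/mol for the dimethoxymethyl member and 37.4 kcal/mol for the methoxymethyl member; the dimethoxymethyl member's is the lower by 2.9 kcal/mol.

The dimethoxymethyl member's barrier moves by -3.5 kcal/mol from electronic energy to free energy, the methoxymethyl member's by -3.8 kcal/mol; the methoxymethyl member's barrier less the dimethoxymethyl member's makes a gap of +3.2 kcal/mol before the change and of +2.9 kcal/mol after, a move of 0.3 kcal/mol.

Taking the counted pairs of the class together, 297 pairs of 203 reactions, barriers move by 3.7 kcal/mol in the median, gaps by 0.4 kcal/mol, each taken without its sign; in eight of ten pairs the gap moves by 0.6 kcal/mol at most; where the gap is called in electronic energy, in 146 pairs, the order holds in free energy in 126, turns in none and is too close to call in 20; this pair is among those counted.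

Where a further pair of the class comes in, the gap in free energy is usually found within 0.6 kcal/mol of the gap in electronic energy; the barriers themselves move at least twice as far: 3.7 kcal/mol in the median against 0.4 kcal/mol; what is counted is what the change of the kind of energy does to a pair's gap, not the error of the harmonic treatment.

For this pair the gap's move is 0.3 kcal/mol: within the 0.6 kcal/mol that covers eight cases of ten; the pair's order holds: the dimethoxymethyl member has the lower barrier in electronic energy and in free energy.

How often such an estimate holds was counted on some computed cases of the class; for further cases it may hold less often.

Outside that comparison, on the same geometries, the more reliable ωB97M-V/def2-TZVP gives electronic barriers of 30.1 kcal/mol for the dimethoxymethyl member and 32.3 kcal/mol for the methoxymethyl member.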